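Notes to self, starting at the reactant end, where the two partners lie side by side as a complex and every bond is still as drawn. One partner is `C=CC[N+:8](=[CH2:9])[O-:2]`: N8 carries a formal positive charge, an allyl group, a double bond to the methylene carbon C9 and a single bond to O2, which has the formal negative charge. The other partner is `NC(=O)[CH:1]=[CH2:5]`, an alkene whose inner carbon C1 bears the primary amide group and whose outer carbon C5 is a plain methylene end. The product is `C=CC[N:8]1[CH2:9][CH2:5][C@H:1](C(N)=O)[O:2]1`, a saturated ring of five atoms: O2, N8, C9, C5, C1.

Reading the change off the drawings: C9-C5 forms and O2-C1 forms. C9-N8 drops to a single bond, and C5-C1 drops to a single bond. The formal charges on N8 and O2 are gone in the product. The allyl double bond and the amide group are untouched. At the transition state the reacting atoms form a ring of five atoms, and the arrangement is endo, with the amide carbonyl group s-cis to the reacting C5-C1 double bond.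

Questions to carry along the path. Do the two new bonds close together or one after the other? Where on the path does the transition state sit? How high is the top?

Conventions, so I do not mix things up when I come back to this: the bond orders are of Wiberg's kind, in the IAO basis; and barriers are counted from the complex of the two partners; unless something else is named they are given in electronic energy, in the gas phase, at B3LYP-D3(BJ)/def2-SVP.

Now walk the path. Near the reactant end the things to look at are the two gaps, from C9 to C5 and from O2 to C1, and what the energy is there. In the calculation, 3% into the stretch of the path in which the bonds change, the electronic energy at B3LYP-D3(BJ)/def2-SVP in the gas phase stands at 2.6 kcal/mol above the complex of the two partners; C9-C5 is 2.64 Å long (bond order 0.09), O2-C1 is 2.57 Å long (0.06).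

Next, the saddle point itself. As for its place, the transition state lies at 43% of the stretch of the path in which the bonds change. By the measure of the bonds, judged by how far the bond changes have come, the transition state is early. Which of the two gaps is further closed there? The optimised structure settles it: at the transition state, O2-C1 is less advanced than C9-C5.

How high is the top? The path's own level yields a 10.3 kcal/mol barrier in electronic energy above the complex of the two partners at B3LYP-D3(BJ)/def2-SVP in the gas phase. Single points on the same geometries give a 14.7 kcal/mol barrier in electronic energy above the complex of the two partners at ωB97M-V/def2-TZVP//B3LYP-D3(BJ)/def2-SVP in the gas phase.

Past the top, the thing to check is the oxygen end of the ring against the carbon end, again by length and bond order, plus the energy relative to the starting complex. On the product side, 77% into the stretch of the path in which the bonds change, the electronic energy at B3LYP-D3(BJ)/def2-SVP in the gas phase stands at 1.2 kcal/mol below the complex of the two partners; C9-C5 is 1.61 Å long (bond order 0.90), O2-C1 is 1.90 Å long (0.61).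

Is there any stop on the way, an intermediate with only one new bond made? Computed along the whole path, the path has a single stage.

That leaves the question of sequence, which I want in one line for later: along the path O2-C1 lags behind C9-C5.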